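We begin with what the forecaster could see: the structures, the bonds that change, the level and the medium. It saw no number of the calculation, neither a length nor an energy.

On the board we write `C[C:3](C)=[N:9][N:1](N)[CH:6](C)[CH3:5]>>C[CH:6]=[CH2:5].C[CH:3](C)/[N:9]=[N:1]/N`.

Let us read it slowly. C3 carries two methyl groups and is double-bonded to N9. N9 is joined to N1, and N1 carries an amino group and C6. C6 carries a methyl group and C5, and C5 carries H5. Across the arrow, C3-H5 forms, while C5-H5 breaks and C6-N1 breaks. C6-C5 rises to a double bond, N1-N9 rises to a double bond, and C3-N9 drops to a single bond. The reacting atoms C3, N9, N1, C6, C5 and H5 form a ring of six atoms at the transition state.

Now we follow the forecaster. The forecaster reasoned that the barrier would come from the cost of partly breaking a strong carbon-nitrogen bond and a carbon-hydrogen bond at the same time. The forecaster judged that the substituents should help somewhat. It reasoned that the amino group on N1 would ease the new nitrogen-nitrogen double bond. It reasoned that the methyl on C6 would ease the new alkene. The two methyl groups on C3 were thought to make that carbon a reasonable acceptor of hydrogen. The forecaster concluded that the fragmentation would remain thermally demanding, and it guessed a figure for the barrier.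

The forecaster argued that one molecule becoming two and a sigma bond giving way to pi bonds should make the step endothermic. It expected that to push the transition state toward the product side. The forecaster pictured C6-N1 as strongly stretched. It expected the hydrogen to stand about midway with a slight lean toward C3. The forecaster concluded that the transition state would be late.

Now the calculation. Before we write any height, we fix the convention: energies are given in electronic energy at ωB97M-V/def2-TZVP//B3LYP-D3(BJ)/def2-SVP in the gas phase, unless something else is named, and a barrier is counted from the minimum at the reactant end of the path. How high is the pass? The calculation arrives at a barrier in electronic energy above the minimum at the reactant end of the path at ωB97M-V/def2-TZVP//B3LYP-D3(BJ)/def2-SVP in the gas phase that comes to 53.4 kcal/mol. The blind forecast of 37.0 kcal/mol for the barrier in electronic energy above the minimum at the reactant end of the path at ωB97M-V/def2-TZVP//B3LYP-D3(BJ)/def2-SVP in the gas phase came out 16.4 kcal/mol too low. The whole step then carries a reaction energy in electronic energy between the minima at the two ends of the path at ωB97M-V/def2-TZVP//B3LYP-D3(BJ)/def2-SVP in the gas phase that comes to 11.5 kcal/mol.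

We turn to the atoms in the ring. H5 starts on C5, and we note C5-H5 at 1.10 Å at the reactant end of the path and then C5-H5 at 1.31 Å at the transition state. On the receiving side the optimised structure has C3-H5 at 1.45 Å. The guess of a slight lean toward C3 does not hold: H5 stands nearer to C5. The forecast of 1.40 Å for C3-H5 came out 0.05 Å too short, which counts as a hit. The product end of the path closes this bond at C3-H5 at 1.11 Å at the product end of the path. For the carbon-nitrogen bond that breaks we write down C6-N1 at 1.48 Å at the reactant end of the path and then C6-N1 at 2.21 Å at the transition state. The forecast of 2.05 Å for C6-N1 came out 0.16 Å too short.

What moves at the saddle point? The structure has a single imaginary frequency of 1150i cm-1. Of the stretching of the three forming and breaking bonds in the imaginary mode, C3-H5 makes up 53%. Of the stretching of the three forming and breaking bonds in the imaginary mode, C5-H5 makes up 46%. Of the stretching of the three forming and breaking bonds in the imaginary mode, C6-N1 makes up 1%.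

To say how far each bond has come we need a second convention: by bond order is meant the Wiberg bond order in the IAO basis, by charge the IAO charge, at B3LYP-D3(BJ)/def2-SVP. The three bonds that form or break stand with C3-H5 with a bond order of 0.37 at the transition state, C5-H5 with a bond order of 0.52 and C6-N1 with a bond order of 0.34. Around the ring we also find C6-C5 with a bond order of 1.38, N1-N9 with a bond order of 1.48 and C3-N9 with a bond order of 1.31. Two charges are worth reading as pairs: C3 comes with a charge of 0.19 e on C3 at the reactant end of the path and then a charge of 0.07 e on C3 at the transition state, and C6 comes with a charge of 0.03 e on C6 at the reactant end of the path and then a charge of -0.05 e on C6 at the transition state.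

Next we put the progress of each bond on the board. Along the path the bonds change in one stage. C3-H5 has made 41% of its change in bond order at the transition state, and C5-H5 has made 46% of its change in bond order. C6-N1 has made 64% of its change in bond order. The three forming and breaking bonds have made 50% of their change in bond order on average, and the structure has a synchronicity of 0.86 at the transition state. The blind forecast that the transition state would be late does not hold: this is a central transition state.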